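The forecaster saw the drawn structures, the list of bonds that change, the level of theory and the medium, and no number from the calculation. The reaction is `N#CC[N:2]=[N+:6]=[N-:1].COC(=O)[C:5]#[C:3]C(F)(F)F>>COC(=O)[c:5]1[n:1][n:6][n:2](CC#N)[c:3]1C(F)(F)F`. In it, partner A is `N#CC[N:2]=[N+:6]=[N-:1]`, which bears N1, N2 and N6, and partner B is `COC(=O)[C:5]#[C:3]C(F)(F)F`, which bears C3 and C5. Read off the drawing, N2 carries the cyanomethyl group and N1 is the free end of the three-nitrogen chain. C5 bears the methyl ester group and C3 the trifluoromethyl group. The bonds N2-C3 and N1-C5 are the new bonds that close a five-membered ring.

The forecaster reasoned that both groups on partner B would pull electron density out of the triple bond. It reasoned that the main electron flow would run from partner A into partner B. The forecaster mistakenly thought that N1 would carry the greatest weight in the donating orbital of partner A; in an azide that weight lies on the substituted nitrogen, here N2. To the forecaster, C5 should be the more electrophilic and more accessible carbon, since the ester was thought to conjugate with the triple bond, but the electronic argument is mistaken: such conjugation makes the far carbon, C3, electrophilic. The trifluoromethyl group was expected to act only through induction and to take up more room. The contact at N1-C5 was therefore expected to be the tighter of the two at the transition state, and the contact at N2-C3 was expected to be the longer one. For the barrier, the forecaster argued that the two groups on partner B should bring the cost down. It reasoned that bending two linear partners would remain the chief expense. The forecaster judged that a strongly exergonic ring closure should place the transition state ahead of the midpoint, but it concluded that the distortion of both partners would keep the position central.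

The geometry comes first. The optimised saddle point has a single imaginary frequency of 344i cm-1, and in it the calculation finds N2-C3 measuring 2.08 Å at the transition state. On this contact, the forecast of 2.35 Å for N2-C3 was 0.27 Å too long. The second contact appears with N1-C5 measuring 2.26 Å. The forecast of 2.15 Å for N1-C5 was 0.11 Å too short, which counts as a hit. The guess that N1-C5 would be the tighter contact does not hold, however: N2-C3 is the shorter of the two.

The cost of bending the partners can be split off from what they win by meeting. For all that follows, energies are given in free energy (harmonic, 1 atm) at M06-2X/def2-TZVP//B3LYP-D3(BJ)/def2-SVP in the gas phase, unless something else is named, and a barrier is counted from the complex of the two partners. On the distortion, the electronic distortion energy of partner B at B3LYP-D3(BJ)/def2-SVP in the gas phase, 8.6 kcal/mol, is smaller than that of partner A, 16.0 kcal/mol. Against this stands an electronic interaction energy of -16.5 kcal/mol between the two distorted partners at the transition state at B3LYP-D3(BJ)/def2-SVP in the gas phase. The climb from the complex to the saddle point comes out as a 23.3 kcal/mol barrier in free energy (harmonic, 1 atm) above the complex of the two partners at M06-2X/def2-TZVP//B3LYP-D3(BJ)/def2-SVP in the gas phase. For that quantity, the blind forecast of 26.0 kcal/mol for the barrier in free energy (harmonic, 1 atm) above the complex of the two partners at M06-2X/def2-TZVP//B3LYP-D3(BJ)/def2-SVP in the gas phase was 2.7 kcal/mol too high.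

What remains is the position of the saddle point between the two ends of the path. As a convention, by bond order is meant the Wiberg bond order in the IAO basis, by charge the IAO charge, at B3LYP-D3(BJ)/def2-SVP. Bond by bond, N2-C3 has covered 24% of the way to its product bond order at the transition state, and N1-C5 has covered 19% of the way to its product bond order. Across the pair, the two forming bonds have made 22% of their change in bond order on average. Concerning the position, the blind forecast that the transition state would be central does not hold: the transition state is early.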